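`C[Si:1](C)(C)[CH2:4][C:6](C1CC1)=[O:7]`

A silyl group bearing three methyl groups sits on the methylene carbon C4 in both `C[Si:1](C)(C)[CH2:4][C:6](C1CC1)=[O:7]` and `CC(C)O[C:6](=[O:7])[CH2:4][Si:1](C)(C)C`. C4 is bonded to the carbonyl carbon C6, and C6 carries O7. The cyclopropyl member runs as `C[Si:1](C)(C)[CH2:4][C:6](C1CC1)=[O:7]>>C[Si:1](C)(C)[O:7][C:6](C1CC1)=[CH2:4]`, and silicon passes from C4 to O7. Si1-O7 forms, Si1-C4 breaks, C4-C6 rises to a double bond and C6-O7 drops to a single bond. The isopropoxy member runs as `CC(C)O[C:6](=[O:7])[CH2:4][Si:1](C)(C)C>>CC(C)O[C:6]([O:7][Si:1](C)(C)C)=[CH2:4]`, with the same four bonds changing.

What differs between the two? Only the group on C6, cyclopropyl in one member and isopropoxy in the other. Its place is on the atom between C4 and O7, whose two bonds to them change order.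

What should that change do to the barrier? The forecaster pictured an enolate being silylated on oxygen and desilylated on carbon. It reasoned that the barrier would depend on how easily each carbonyl compound tolerates that charge distribution. The forecaster expected the cyclopropyl ketone to manage this readily. It argued that the isopropoxy oxygen would lose its lone-pair donation into C6 on the way to the carbon-carbon double bond, and that this loss would be felt partway at the transition state. It expected the isopropoxy member to have the higher barrier and the cyclopropyl member the lower one, and it guessed how wide the gap would be.

What follows is electronic energy at ωB97M-V/def2-TZVP on geometries from B3LYP-D3(BJ)/def2-SVP in the gas phase wherever nothing else is named, with each barrier counted from the reactant at its lowest located minimum. On the order of the two members, the blind forecast that the cyclopropyl member would have the lower barrier holds: the barrier in electronic energy above the reactant at its lowest located minimum at ωB97M-V/def2-TZVP//B3LYP-D3(BJ)/def2-SVP in the gas phase for the isopropoxy member, 36.3 kcal/mol, is higher than that for the cyclopropyl member, 30.6 kcal/mol. The blind forecast of 3.0 kcal/mol for the gap by which the cyclopropyl member would lie below the other, both barriers taken in electronic energy above the reactant at its lowest located minimum at ωB97M-V/def2-TZVP//B3LYP-D3(BJ)/def2-SVP in the gas phase, came out 2.7 kcal/mol too small. Read from the cyclopropyl group to the isopropoxy group on C6, the barrier in electronic energy above the reactant at its lowest located minimum at ωB97M-V/def2-TZVP//B3LYP-D3(BJ)/def2-SVP in the gas phase of the isopropoxy member lies 5.7 kcal/mol above that of the cyclopropyl member.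

Where do the two saddle points stand on the path? By bond order is meant the Wiberg bond order in the IAO basis, by charge the IAO charge, at B3LYP-D3(BJ)/def2-SVP. In the calculation, the transition state is central in both members.

How far have the two bonds at silicon come, and what charges do Si1 and O7 carry? The two members are about the same in the share of its change in bond order that Si1-O7 has made, the share of its change in bond order that Si1-C4 has made, the charge on Si1 and the charge on O7, all at the transition state. Inside the cyclopropyl member, Si1-C4 and Si1-O7 are about equally far along at the transition state of the cyclopropyl member.

That leaves C4, the carbon that gives up silicon and stands next to C6. The charge on C4 at the transition state of the cyclopropyl member, -0.53 e, is more positive than that at the transition state of the isopropoxy member, -0.56 e.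

Where does the step end? As computed, the reaction energy in electronic energy between the separate, relaxed molecules of the two sides at ωB97M-V/def2-TZVP//B3LYP-D3(BJ)/def2-SVP in the gas phase for the isopropoxy member, 4.1 kcal/mol, is higher than that for the cyclopropyl member, -7.4 kcal/mol.

And how do the two barriers stand at a second level? The barrier in electronic energy above the reactant at its lowest located minimum at B3LYP-D3(BJ)/def2-SVP in the gas phase for the cyclopropyl member, 34.1 kcal/mol, is lower than that for the isopropoxy member, 40.1 kcal/mol.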